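In `C1CC1[N+:5](=[CH2:8])[CH-:3]/[CH:9]=[CH:2]\[CH3:6]>>C1CC1[N:5]([CH3:8])/[CH:3]=[CH:9]\[CH:2]=[CH2:6]` the bonds to watch are H6-C6, which breaks, and H6-C8, which forms. H6 leaves the methyl carbon C6 and lands on the methylene carbon C8. On the left, N5 carries the formal positive charge and C3 the formal negative charge; on the right, both charges are gone. The chain between them has to reorganise: C6-C2 rises to a double bond, C2-C9 drops to a single bond, C9-C3 rises to a double bond, and N5-C8 drops to a single bond. The cyclopropyl group stays as drawn on both sides. The step drawn here, read from left to right, is a [1,6] shift of hydrogen from a methyl group, cis to the dipole on the far carbon of the vinyl group, to the methylene end of a vinyl azomethine ylide, giving an N-methyl-1-aminodiene.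

Anyone planning around this step has plain questions. How high is the barrier? Which number should be quoted, when one saddle point can carry several? And where does the count start?

For the numbers that come next, energies are given in electronic energy at ωB97M-V/def2-TZVP//B3LYP-D3(BJ)/def2-SVP in the gas phase and a barrier is counted from the reactant at its lowest located minimum, unless something else is named. The hydrogen move from C6 to C8 has a 7.6 kcal/mol barrier in electronic energy above the reactant at its lowest located minimum at ωB97M-V/def2-TZVP//B3LYP-D3(BJ)/def2-SVP in the gas phase.

Now the other kinds of energy, one at a time. Zero-point energy comes in next, and the same saddle point stands at a 6.1 kcal/mol barrier in electronic energy with zero-point energy above the reactant at its lowest located minimum at ωB97M-V/def2-TZVP//B3LYP-D3(BJ)/def2-SVP in the gas phase. The barrier, counted from the reactant at its lowest located minimum, falls by 1.5 kcal/mol when electronic energy with zero-point energy takes the place of electronic energy at B3LYP-D3(BJ)/def2-SVP in the gas phase. Enthalpy is the next kind to look at, and it gives a 5.1 kcal/mol barrier in enthalpy above the reactant at its lowest located minimum at ωB97M-V/def2-TZVP//B3LYP-D3(BJ)/def2-SVP in the gas phase. The barrier, counted from the reactant at its lowest located minimum, falls by 2.5 kcal/mol when enthalpy takes the place of electronic energy at B3LYP-D3(BJ)/def2-SVP in the gas phase.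

The activation quantity that goes into a rate is the cost of getting from the start up to the saddle point at a chosen temperature and standard state.

The harmonic treatment gives a 7.7 kcal/mol barrier in free energy (harmonic, 1 atm) above the reactant at its lowest located minimum at ωB97M-V/def2-TZVP//B3LYP-D3(BJ)/def2-SVP in the gas phase. The barrier, counted from the reactant at its lowest located minimum, moves by 0.1 kcal/mol when free energy (harmonic, 1 atm) takes the place of electronic energy at B3LYP-D3(BJ)/def2-SVP in the gas phase: the two values count as about the same. The low modes get their own handling in the next number, a 7.4 kcal/mol barrier in free energy (low modes after Grimme, 1 atm) above the reactant at its lowest located minimum at ωB97M-V/def2-TZVP//B3LYP-D3(BJ)/def2-SVP in the gas phase. The barrier, counted from the reactant at its lowest located minimum, moves by 0.2 kcal/mol when free energy (low modes after Grimme, 1 atm) takes the place of electronic energy at B3LYP-D3(BJ)/def2-SVP in the gas phase: the two values count as about the same. The standard state is the last setting to change. The harmonic treatment then comes to a 7.7 kcal/mol barrier in free energy (harmonic, 1 M) above the reactant at its lowest located minimum at ωB97M-V/def2-TZVP//B3LYP-D3(BJ)/def2-SVP in the gas phase. The low-mode treatment comes to a 7.4 kcal/mol barrier in free energy (low modes after Grimme, 1 M) above the reactant at its lowest located minimum at ωB97M-V/def2-TZVP//B3LYP-D3(BJ)/def2-SVP in the gas phase.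

What about the starting point? One molecule reacts here, so there are no partners to separate. The count so far began at the reactant's lowest minimum, and the end of the path offers a starting point of its own. Going back to the bare electronic number, the hydrogen move from that starting point has a 5.5 kcal/mol barrier in electronic energy above the minimum at the reactant end of the path at ωB97M-V/def2-TZVP//B3LYP-D3(BJ)/def2-SVP in the gas phase.

Where does the step lead, once `C=C/C=C\N(C)C1CC1` is reached? The step has a -23.1 kcal/mol reaction energy in electronic energy between the minima at the two ends of the path at B3LYP-D3(BJ)/def2-SVP in the gas phase. The step shows a -27.3 kcal/mol reaction energy in electronic energy between the minima at the two ends of the path at ωB97M-V/def2-TZVP//B3LYP-D3(BJ)/def2-SVP in the gas phase.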